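The bonds to be made and broken stand in the drawn reaction `C[B:1](C)[C@H:5]1[CH:7]=[CH:3][CH:2]=[CH:8]1>>C[B:1](C)[C@@H:7]1[CH:5]=[CH:8][CH:2]=[CH:3]1`: B1-C5 breaks and B1-C7 forms. The boron atom carries two methyl groups on both sides, and each side has a five-membered carbon ring with two double bonds and one ring carbon bearing boron and hydrogen. On the left the boron stands on C5, on the right on C7, and these two carbons are directly bonded in the ring on both sides. Ring bonds change with it as drawn: C7-C3 drops to a single bond, C2-C8 drops to a single bond, C5-C8 rises to a double bond and C3-C2 rises to a double bond. The step drawn here, read from left to right, is a [1,5]-sigmatropic shift of a boryl group around a cyclopentadiene ring. The molecules on the two sides of this step are the same, though atoms have changed places: the step is degenerate.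

The saddle point and the minima on both sides were optimised at one level, B3LYP-D3(BJ)/def2-SVP; each other level named below is a single point on those geometries. How high does the saddle point stand above the reactant at the level of the geometry? What does each of the other levels give for the same structures, and by how much does each number differ from the first?

For all that comes, the level is B3LYP-D3(BJ)/def2-SVP in the gas phase and the energies are given in electronic energy, unless something else is named; a barrier is counted from the reactant at its lowest located minimum. The reference for everything below is a barrier in electronic energy above the reactant at its lowest located minimum at B3LYP-D3(BJ)/def2-SVP in the gas phase that comes to 3.8 kcal/mol. Changing the basis set comes next, and on those geometries the calculation yields a barrier in electronic energy above the reactant at its lowest located minimum at B3LYP-D3(BJ)/6-31G(d)//B3LYP-D3(BJ)/def2-SVP in the gas phase that comes to 4.0 kcal/mol. Turning to another functional and another basis set at once, the calculation arrives at a barrier in electronic energy above the reactant at its lowest located minimum at PBE0-D3(BJ)/def2-TZVP//B3LYP-D3(BJ)/def2-SVP in the gas phase that comes to 1.8 kcal/mol. The remaining two levels share one functional and differ in basis set. The first of them gives a barrier in electronic energy above the reactant at its lowest located minimum at ωB97X-D/def2-SVP//B3LYP-D3(BJ)/def2-SVP in the gas phase that comes to 3.3 kcal/mol. The second gives a barrier in electronic energy above the reactant at its lowest located minimum at ωB97X-D/def2-TZVP//B3LYP-D3(BJ)/def2-SVP in the gas phase that comes to 4.0 kcal/mol.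

Now the reaction energies, taken between the two sides of the step. The geometry's own level returns a 0.0 kcal/mol reaction energy in electronic energy between the separate, relaxed molecules of the two sides at B3LYP-D3(BJ)/def2-SVP in the gas phase. In the same sequence, the next single point returns a 0.0 kcal/mol reaction energy in electronic energy between the separate, relaxed molecules of the two sides at B3LYP-D3(BJ)/6-31G(d)//B3LYP-D3(BJ)/def2-SVP in the gas phase, and the one after it returns a 0.0 kcal/mol reaction energy in electronic energy between the separate, relaxed molecules of the two sides at PBE0-D3(BJ)/def2-TZVP//B3LYP-D3(BJ)/def2-SVP in the gas phase. The remaining two levels supply a 0.0 kcal/mol reaction energy in electronic energy between the separate, relaxed molecules of the two sides at ωB97X-D/def2-SVP//B3LYP-D3(BJ)/def2-SVP in the gas phase and a 0.0 kcal/mol reaction energy in electronic energy between the separate, relaxed molecules of the two sides at ωB97X-D/def2-TZVP//B3LYP-D3(BJ)/def2-SVP in the gas phase.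

What is still open is the size of each difference from the geometry's own level, taken in the same sequence. For the change of basis set, set against B3LYP-D3(BJ)/def2-SVP, B3LYP-D3(BJ)/6-31G(d)//B3LYP-D3(BJ)/def2-SVP moves the barrier, counted from the reactant at its lowest located minimum, by 0.2 kcal/mol, which counts as about the same, both in electronic energy in the gas phase. For the single point with another functional and another basis set, set against B3LYP-D3(BJ)/def2-SVP, PBE0-D3(BJ)/def2-TZVP//B3LYP-D3(BJ)/def2-SVP lowers the barrier, counted from the reactant at its lowest located minimum, by 2.0 kcal/mol, both in electronic energy in the gas phase. Taking the pair that shares a functional, set against B3LYP-D3(BJ)/def2-SVP, ωB97X-D/def2-SVP//B3LYP-D3(BJ)/def2-SVP moves the barrier, counted from the reactant at its lowest located minimum, by 0.5 kcal/mol, which counts as about the same, both in electronic energy in the gas phase. And for its other member, set against B3LYP-D3(BJ)/def2-SVP, ωB97X-D/def2-TZVP//B3LYP-D3(BJ)/def2-SVP moves the barrier, counted from the reactant at its lowest located minimum, by 0.2 kcal/mol, which counts as about the same, both in electronic energy in the gas phase.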